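Bonds to be made and broken in `CC(C)[C:1]1=[CH:5][C:7](=O)[C@H:9]1F>>CC(C)/[C:1]([CH:5]=[C:7]=O)=[CH:9]\F`: C7-C9 breaks, C7-C5 rises to a double bond, C1-C9 rises to a double bond, and C5-C1 drops to a single bond. Every other bond on that list already joins its two atoms in the ring, and no atoms that were apart become bonded.

The step drawn here, read from left to right, is an electrocyclic ring opening of a cyclobutenone to a vinylketene.

Now the drawing, slowly. The reactant `CC(C)[C:1]1=[CH:5][C:7](=O)[C@H:9]1F` has a four-membered ring. Walking round it: C1 to C5 is double, C5 to C7 single, C7 to C9 single, C9 back to C1 single. C1 carries the isopropyl group, C5 a hydrogen, C7 the carbonyl oxygen, and C9 the fluorine and a hydrogen. The product `CC(C)/[C:1]([CH:5]=[C:7]=O)=[CH:9]\F` has no ring. Walking along its chain: C9 to C1 is double, C1 to C5 single, C5 to C7 double, and C7 to its oxygen double. The carbon-oxygen double bond at C7 is drawn on both sides and stays off the list of changes. The isopropyl group and the fluorine are also off that list: they stay on the atoms that carry them in the ring.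

So what is open? How high does the energy climb on the way from ring to chain? Where along the path does the transition state stand? At what point does the breaking ring bond go through the middle of its change? How many stages does the path have? And how do the two ends compare in energy?

Conventions for these notes: what follows is electronic energy at B3LYP-D3(BJ)/def2-SVP in the gas phase wherever nothing else is named, with each barrier counted from the minimum at the reactant end of the path. Also, the bond orders are of Wiberg's kind, in the IAO basis.

Look at the ring bond C7-C9: at 5% of the stretch of the path in which the bonds change the electronic energy at B3LYP-D3(BJ)/def2-SVP in the gas phase is 7.2 kcal/mol above the minimum at the reactant end of the path, with C7-C9 at 1.65 Å (bond order 0.84).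

Next thing to look at is the top of the climb. The transition state lies at 60% of the stretch of the path in which the bonds change, and judged by how far the bond changes have come, the transition state is central. For the climb to that saddle point the calculation gives a barrier in electronic energy above the minimum at the reactant end of the path at B3LYP-D3(BJ)/def2-SVP in the gas phase that comes to 22.2 kcal/mol. Beside it stands a barrier in electronic energy above the minimum at the reactant end of the path at ωB97M-V/def2-TZVP//B3LYP-D3(BJ)/def2-SVP in the gas phase that comes to 26.0 kcal/mol.

As for the breaking ring bond, C7-C9 reaches half of its change at 56% of the stretch of the path in which the bonds change. On the number of stages, the path has a single stage.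

Beyond the saddle point, the thing to look at is the same ring bond once more.

At 76% of the stretch of the path in which the bonds change the electronic energy at B3LYP-D3(BJ)/def2-SVP in the gas phase is 18.6 kcal/mol above the minimum at the reactant end of the path, with C7-C9 at 2.26 Å (bond order 0.21). At 76% of that stretch the path is not yet at its end: the energy there lies 18.7 kcal/mol above the minimum at the product end of the path. The step as drawn comes with a reaction energy in electronic energy between the minima at the two ends of the path at B3LYP-D3(BJ)/def2-SVP in the gas phase that comes to -0.1 kcal/mol. This step's reaction energy is better taken from ωB97M-V/def2-TZVP, which on the same geometries gives +3.0 kcal/mol. In electronic energy the path therefore ends above its start, not below. A path's ends need not be the lowest conformers: between the lowest located minima of the two sides, ωB97M-V/def2-TZVP gives an electronic reaction energy of +1.6 kcal/mol.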